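The fluoro member: `C[C:6]1=[C:8](F)[CH2:9][S:2](=O)(=O)[CH2:3]1>>C[C:6]([C:8](F)=[CH2:9])=[CH2:3].O=[S:2]=O`
The 4-pyridyl member: `C[C:6]1=[C:8](c2ccncc2)[CH2:9][S:2](=O)(=O)[CH2:3]1>>C[C:6]([C:8](c1ccncc1)=[CH2:9])=[CH2:3].O=[S:2]=O`
Taken from left to right as drawn, each of the two reactions is a cheletropic loss of sulfur dioxide from a 3-sulfolene to a diene.

One change between the two structures: the group on C8 is a fluorine in the fluoro member and a 4-pyridyl group in the 4-pyridyl member. The rest of this account covers both. Left-hand side: a single molecule, a five-membered ring of S2, C3, C6, C8 and C9, with two oxygens on S2 and a double bond between C6 and C8. Right-hand side: two molecules, an open-chain diene and sulfur dioxide, which holds S2. Gone on the right-hand side are C9-S2 and C3-S2. C9-C8 rises to a double bond, C6-C3 rises to a double bond, and C8-C6 drops to a single bond. C3 and C9 are the methylene ends of the diene, and C6 and C8 are its inner carbons. The changed group sits on C8 on both sides, directly on an atom whose bonds change, as C8 belongs to C9-C8 and C8-C6. On the left-hand side C8 has no bond to S2, but its neighbour C9 does. On the right-hand side S2 stands in the separate molecule.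

One definition serves both members: right-hand side less left-hand side, taken between the separate, relaxed molecules of the two sides; which member has the lower, that is the more negative, reaction energy is said only for differences above 1.0 kcal/mol; structures are not part of the comparison: reactants and products are those optimised at B3LYP-D3(BJ)/def2-SVP for both levels; neither the kind of energy nor the medium changes: each number is an electronic reaction energy in the gas phase. Taken at M06-2X/def2-TZVP, the reaction energy is 14.3 kcal/mol in the fluoro member's case and 18.2 kcal/mol in the 4-pyridyl member's: a difference of 3.9 kcal/mol, and the fluoro member lies lower. At ωB97M-V/def2-TZVP the reaction energy of the fluoro member is 15.1 kcal/mol and that of the 4-pyridyl member 18.9 kcal/mol, so that the fluoro member lies 3.8 kcal/mol lower. The 4-pyridyl member's reaction energy less the fluoro member's equals the energy of an exchange on paper, in which the 4-pyridyl member's reaction runs forwards and the fluoro member's backwards. The step from M06-2X/def2-TZVP to ωB97M-V/def2-TZVP changes the reaction energy of the fluoro member by +0.8 kcal/mol and that of the 4-pyridyl member by +0.7 kcal/mol; the difference reads +3.9 kcal/mol at M06-2X/def2-TZVP and +3.8 kcal/mol at ωB97M-V/def2-TZVP and so changes by 0.1 kcal/mol. From 294 reactions of this class 438 pairs were formed and counted: signs aside, the median is 0.9 kcal/mol for a reaction energy's shift and 0.2 kcal/mol for a difference's change, and 0.5 kcal/mol bounds the change in eight pairs out of ten; a lower member is named at M06-2X/def2-TZVP in 333 pairs; at ωB97M-V/def2-TZVP that member stays lower in 314, gives way in none, and the call is too close in 19; the pairs counted for the class include this pair. For one more pair from the class, no correction is applied: the difference at M06-2X/def2-TZVP is taken over at ωB97M-V/def2-TZVP, and eight times out of ten that misses by 0.5 kcal/mol or less; in 314 of the 333 ranked pairs the lower member stays the same; for a single reaction energy the median shift is 0.9 kcal/mol: at least twice a difference's 0.2 kcal/mol; the accuracy of either level is not what these counts test. This pair: a change of 0.1 kcal/mol in the difference, within the 0.5 kcal/mol that covers eight pairs in ten; at M06-2X/def2-TZVP as at ωB97M-V/def2-TZVP, the lower reaction energy belongs to the fluoro member.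

How often such an estimate holds was counted on some computed cases of the class; for further cases it may hold less often.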